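In `C[C@:8]1([Si](C)(C)C)[CH2:2][C:1](=O)[O:4]1` a trimethylsilyl group and a methyl group both sit on C8, which is also bonded to the ring oxygen O4 and to the methylene carbon C2. Next to C2 and O4 stands C1, the carbonyl carbon, with its oxygen outside the ring. The reactant is a four-membered lactone ring.

Which bonds have to change? The two ring bonds that lie opposite one another go: C2-C8 breaks and O4-C1 breaks. C2-C1 rises to a double bond, and C8-O4 rises to a double bond. The ring falls apart into the ketene `C=C=O` and the silyl ketone `C[C:8](=[O:4])[Si](C)(C)C`. The methyl and trimethylsilyl groups stay on C8, which ends as the carbonyl carbon of the ketone.

What should the path look like from these structures? One would expect a cycloreversion, the reverse of a ketene adding across a carbonyl group. The forecaster pictured the fragments as a high-energy cumulene and an acyl silane. It expected a step that climbs in energy and a transition state lying late, closer to the two separated fragments than to the intact ring.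

Which bond should give way first? The forecaster judged O4-C1 to be the stronger and more polar partner of the two. It expected C2-C8 to stretch first. The trimethylsilyl group on C8 should host the positive character building there, with O4 donating into that carbon. C2 should become the end of an enolate-like fragment stabilised by the C1 carbonyl. O4 should let go of C1 only once that bond was largely gone.

Should anything stop along the way? The forecaster concluded that no intermediate would lie on the path, and it pictured a continuous motion through one saddle. For the barrier the forecaster reasoned from a four-membered ring cleavage that must create a ketene.

Now the path itself, followed from the ring end. The level is B3LYP-D3(BJ)/def2-SVP in the gas phase and the energies are given in electronic energy, unless something else is named; a barrier is counted from the minimum at the reactant end of the path. By bond order is meant the Wiberg bond order in the IAO basis, by charge the IAO charge. The two ring bonds that break are what to watch in the molecule: at 4% of the stretch of the path in which the bonds change the electronic energy at B3LYP-D3(BJ)/def2-SVP in the gas phase is 20.5 kcal/mol above the minimum at the reactant end of the path, with C2-C8 at 1.77 Å (bond order 0.91), O4-C1 at 1.37 Å (1.01).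

Where along this stretch does the saddle point come? The transition state lies at 51% of the stretch of the path in which the bonds change. The blind forecast that the transition state would be late does not hold: judged by how far the bond changes have come, the transition state is central.

How high is that saddle point? The climb to it amounts to a barrier in electronic energy above the minimum at the reactant end of the path at B3LYP-D3(BJ)/def2-SVP in the gas phase that comes to 49.1 kcal/mol. Beside it stands a barrier in electronic energy above the minimum at the reactant end of the path at ωB97M-V/def2-TZVP//B3LYP-D3(BJ)/def2-SVP in the gas phase that comes to 54.2 kcal/mol. For the height, the blind forecast of 49.0 kcal/mol for the barrier in electronic energy above the minimum at the reactant end of the path at B3LYP-D3(BJ)/def2-SVP in the gas phase lies 0.1 kcal/mol under the calculated value and counts as a hit.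

Do the two ring bonds change together or one after the other? C2-C8 reaches half of its change at 40% of the stretch of the path in which the bonds change; O4-C1 reaches half of its change at 60% of that stretch. C2-C8 is further along than O4-C1 at the transition state. The blind forecast that C2-C8 would change before O4-C1 along the path holds: along the path C2-C8 changes before O4-C1.

What remains of the ring on the way down to the fragments? The same pair of ring bonds comes back into view on the product side of the saddle point: at 73% of the stretch of the path in which the bonds change the electronic energy at B3LYP-D3(BJ)/def2-SVP in the gas phase is 44.8 kcal/mol above the minimum at the reactant end of the path, with C2-C8 at 2.66 Å (bond order 0.07), O4-C1 at 1.84 Å (0.33).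

And the shape of the whole path from ring to fragments? The blind forecast that the path would run in one stage holds: the path runs in one stage.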